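Faced with `C[S@@:5]([CH2:9][C:2](c1c(F)c(F)c(F)c(F)c1F)=[CH2:6])=[O:4]>>C[S:5][O:4][CH2:6][C:2](c1c(F)c(F)c(F)c(F)c1F)=[CH2:9]`, the forecaster thought at once of one cyclic event in which everything should move together.

The step drawn here, read from left to right, is a [2,3]-sigmatropic rearrangement of an allylic sulfoxide or selenoxide (the Mislow-Evans type).

What does the drawing itself say? The methylene carbon C9 is bound to S5, which also carries a methyl group and O4. C9 is joined to C2, which bears the pentafluorophenyl group and is doubly bonded to the second methylene carbon, C6. On the product side O4 sits on C6, S5 sits on O4, and the double bond lies between C2 and C9. So the C9-S5 bond breaks and a new C6-O4 bond forms. C6-C2 drops to a single bond, C2-C9 rises to a double bond, and S5-O4 drops to a single bond. At the transition state the reacting atoms form a ring of five atoms.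

How hard should the step be? The forecaster reasoned that the product should be the less stable end, since a strong sulfur-oxygen bond would be traded for a weaker single one. It argued that the forward direction should therefore be uphill. The forecaster judged that the barrier should sit somewhat above that of the bare parent for this reason. The forecaster argued that the pentafluorophenyl group on C2 should have a small influence on the barrier, since C2 would stay doubly bonded throughout. The methyl group on sulfur was thought to be a spectator.

What should the transition state look like? The forecaster expected the breaking C9-S5 bond to be clearly stretched. It expected the forming C6-O4 bond to be short of a full bond but clearly engaged. The forecaster reasoned that bond breaking and bond making should both have come to a like stage, and it concluded that the transition state would be central.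

Now the calculation, starting with the breaking bond. The path opens with a C9-S5 distance of 1.87 Å at the reactant end of the path. The optimised transition state has a C9-S5 distance of 2.42 Å at the transition state. The forecast of 2.35 Å for C9-S5 is 0.07 Å shorter than the calculated value and counts as a hit.

The forming bond ends the path with a C6-O4 distance of 1.42 Å at the product end of the path. At the saddle point stands a C6-O4 distance of 2.05 Å at the transition state. The forecast of 2.05 Å for C6-O4 is exactly the calculated value and counts as a hit.

How high is the climb to that point? Here the level is ωB97M-V/def2-TZVP//B3LYP-D3(BJ)/def2-SVP in the gas phase, energies are told in electronic energy and a barrier is measured from the minimum at the reactant end of the path, save where something else is named. The calculation finds a 24.8 kcal/mol barrier at ωB97M-V/def2-TZVP//B3LYP-D3(BJ)/def2-SVP in the gas phase, in electronic energy, above the minimum at the reactant end of the path for this step. The blind forecast of 24.0 kcal/mol for the barrier in electronic energy above the minimum at the reactant end of the path at ωB97M-V/def2-TZVP//B3LYP-D3(BJ)/def2-SVP in the gas phase lies 0.8 kcal/mol under the calculated value and counts as a hit.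

What do the bonds and atoms of the ring look like at the top? Bond orders are Wiberg bond orders in the IAO basis and charges are IAO charges, at B3LYP-D3(BJ)/def2-SVP. The two bonds drawn as changing show C6-O4 with a bond order of 0.37 at the transition state and C9-S5 with a bond order of 0.40. The allyl frame shows C2-C9 with a bond order of 1.39 and C6-C2 with a bond order of 1.43, and the link between sulfur and oxygen stands with S5-O4 with a bond order of 1.17.

Charges come next. The sulfur atom carries 1.05 e on S5 at the reactant end of the path, against 0.70 e on S5 at the transition state. The oxygen atom has -0.87 e on O4 at the reactant end of the path, against -0.68 e on O4 at the transition state. The methylene carbon that receives oxygen has -0.26 e on C6 at the reactant end of the path, against -0.15 e on C6 at the transition state.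

Where on the path does the saddle point lie? C6-O4 stands at 37% of its change in bond order, and C9-S5 stands at 52% of its change in bond order. On average the two forming and breaking bonds stand at 45% of their change in bond order, with a synchronicity of 0.83 at the transition state. The blind forecast that the transition state would be central holds: this is a central transition state.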